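Of the four ways these two molecules can join, does any one stand apart by its barrier?

Start with the drawing, one path of the four: `c1ccc([C:7]2=[CH:4]C[CH:6]=[CH:8]2)cc1.FC(F)[CH:3]=[O:1]>>FC(F)[C@@H:3]1[C@@H:6]2C[C@@H:4]([C:7](c3ccccc3)=[CH:8]2)[O:1]1`. The partners are the diene `c1ccc([C:7]2=[CH:4]C[CH:6]=[CH:8]2)cc1` and the aldehyde `FC(F)[CH:3]=[O:1]`. The diene is a five-membered ring with a phenyl group on C7. C4 and C6 are the two ends of the diene, linked through the methylene carbon of the ring, and C7 and C8 are its inner carbons. The aldehyde carries a difluoromethyl group on C3.

Two new bonds close on every path, and the first fork is which diene end takes which aldehyde atom. On the para paths, C6-C3 forms and C4-O1 forms. On the meta paths, C4-C3 forms and C6-O1 forms. The drawn changes elsewhere are shared: C3-O1 drops to a single bond, C4-C7 drops to a single bond, C6-C8 drops to a single bond and C7-C8 rises to a double bond.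

The second fork is a matter of name, exo or endo, with the difluoromethyl group as the reference group. That makes four products to keep apart: exo para gives `FC(F)[C@H]1O[C@H]2C[C@@H]1C=C2c1ccccc1`, exo meta gives `FC(F)[C@@H]1O[C@H]2C=C(c3ccccc3)[C@@H]1C2`, endo para gives `FC(F)[C@H]1O[C@@H]2C[C@H]1C=C2c1ccccc1` and endo meta gives `FC(F)[C@H]1O[C@H]2C=C(c3ccccc3)[C@@H]1C2`.

Open points for later me: where do the two new bonds stand at each transition state, how high is each barrier, and what differs between the four saddle points? On all four paths the reacting atoms form a ring of six atoms at the transition state. Conventions, before going on: charges are IAO charges and bond orders are Wiberg bond orders in the IAO basis, at B3LYP-D3(BJ)/def2-SVP. Also, here the level is ωB97M-V/def2-TZVP//B3LYP-D3(BJ)/def2-SVP in the gas phase, energies are told in electronic energy and a barrier is measured from the separated molecules, save where something else is named.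

Now path by path. The calculation places the two new bonds at 1.99 Å for C6-C3 and 2.11 Å for C4-O1 at the transition state of the exo para path. That saddle point comes with a barrier of 14.3 kcal/mol in electronic energy above the separated molecules at ωB97M-V/def2-TZVP//B3LYP-D3(BJ)/def2-SVP in the gas phase on the exo para path.

Swap the ends of the diene and the optimised structure has 1.89 Å for C4-C3 and 2.28 Å for C6-O1 at the transition state of the exo meta path. Its energy comes out as a barrier of 11.0 kcal/mol in electronic energy above the separated molecules at ωB97M-V/def2-TZVP//B3LYP-D3(BJ)/def2-SVP in the gas phase on the exo meta path.

Next come the endo structures, starting with 1.98 Å for C6-C3 and 2.11 Å for C4-O1 at the transition state of the endo para path. Here the computed value is a barrier of 12.0 kcal/mol in electronic energy above the separated molecules at ωB97M-V/def2-TZVP//B3LYP-D3(BJ)/def2-SVP in the gas phase on the endo para path.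

The remaining saddle point has 1.94 Å for C4-C3 and 2.20 Å for C6-O1 at the transition state of the endo meta path. It comes with a barrier of 10.8 kcal/mol in electronic energy above the separated molecules at ωB97M-V/def2-TZVP//B3LYP-D3(BJ)/def2-SVP in the gas phase on the endo meta path.

Back to the opening question. The barrier in electronic energy above the separated molecules at ωB97M-V/def2-TZVP//B3LYP-D3(BJ)/def2-SVP in the gas phase of the endo meta path and that of the exo meta path lie 0.2 kcal/mol apart, which counts as about the same. The endo meta path and the exo meta path lie too close to name a winner.

Across all four, the computed barriers span a range of 3.5 kcal/mol between the lowest and the highest value of the barrier in electronic energy above the separated molecules at ωB97M-V/def2-TZVP//B3LYP-D3(BJ)/def2-SVP in the gas phase in the series. The highest barrier in electronic energy above the separated molecules at ωB97M-V/def2-TZVP//B3LYP-D3(BJ)/def2-SVP in the gas phase in the series is 14.3 kcal/mol, on the exo para path. Keeping exo fixed and swapping para for meta, the barrier in electronic energy above the separated molecules at ωB97M-V/def2-TZVP//B3LYP-D3(BJ)/def2-SVP in the gas phase on the exo para path, 14.3 kcal/mol, is higher than that on the exo meta path, 11.0 kcal/mol. Keeping endo fixed, the barrier in electronic energy above the separated molecules at ωB97M-V/def2-TZVP//B3LYP-D3(BJ)/def2-SVP in the gas phase on the endo meta path, 10.8 kcal/mol, is lower than that on the endo para path, 12.0 kcal/mol.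

Now inside the saddle points: which new bond has come further? At the transition state of the exo para path, C6-C3 is further along than C4-O1. C4-C3 is further along than C6-O1 at the transition state of the exo meta path. Then the other meta structure: at the transition state of the endo meta path, C6-O1 is less advanced than C4-C3.

Where along the path do these structures stand? For that, the transition state is central in all four paths.

One more thing to compare, the oxygen of the aldehyde: what charge does O1 carry on each path? In rising order of the charge on O1 at the transition state: the exo meta path, -0.51 e; the endo meta path, -0.48 e, and the endo para path, -0.47 e, and the exo para path, -0.47 e, about the same.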